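Student: Which bonds have to be made and broken in `CC(C)/[CH:3]=[S+:6]/[O-:1].C/[CH:4]=[CH:5]\c1ccco1>>CC(C)[C@H:3]1[S:6][O:1][C@H:5](c2ccco2)[C@@H:4]1C`?

Tutor: C3-C4 forms and O1-C5 forms; of the two drawn double bonds, C3-S6 drops to a single bond and C4-C5 drops to a single bond, and no bond breaks outright. The step drawn here, read from left to right, is a 1,3-dipolar cycloaddition of a sulfine (a thiocarbonyl oxide) to an alkene. This sulfine has two forms, and this step starts from the one with the larger group on carbon across from the oxygen; its barrier and reaction energy count from that form alone. In the sulfine, C3 carries an isopropyl group and one hydrogen, S6 in the middle carries the formal positive charge, and O1 at the other end carries the formal negative charge. The alkene is drawn cis: C4 carries a methyl group and one hydrogen, and C5 carries one hydrogen and a furan ring, joined through the ring carbon next to the furan oxygen. The product is a five-membered ring that runs C3, C4, C5, O1, S6 and back to C3, with S6 and O1 neutral as drawn. C3, C4 and C5 are each drawn as a defined stereocentre. The saddle point is exo, with the methyl group as the reference group, and its reacting atoms form a ring of five atoms. The barriers told here are electronic energies, all at B3LYP-D3(BJ)/def2-SVP; a barrier is counted from the separated molecules; a solvent model enters by single points alone, on the geometries optimised in the gas phase. From the gas phase to a conductor-like polarizable continuum model of acetonitrile this step's barrier goes from 8.8 kcal/mol to 10.0 kcal/mol, a shift of +1.2 kcal/mol with the change of medium. Looking at all 492 counted steps of this class, this change of medium moves the barrier by +2.5 kcal/mol in the median; +1.2 kcal/mol to +3.6 kcal/mol covers eight of ten steps; this step belongs to those counted and lies at the lower edge of that span. For a further step that belongs to this class, the barrier in the conductor-like model of acetonitrile is estimated as the one in the gas phase plus 2.5 kcal/mol, in most cases within 1.3 kcal/mol, the span's greatest distance from the median; the margin is on the shift alone, not on how true the continuum model is; more than half of the median shift is margin here (1.3 kcal/mol of 2.5 kcal/mol): the direction carries to a further step, the size much less so. Taking this step as the case, 8.8 kcal/mol plus 2.5 kcal/mol is 11.3 kcal/mol; the calculation in the conductor-like model of acetonitrile gives 10.0 kcal/mol, and that leaves 1.3 kcal/mol, inside the margin; without the 2.5 kcal/mol of the rule the gap is 1.2 kcal/mol, the smaller of the two: here the 2.5 kcal/mol takes the estimate further off.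

How often such an estimate holds was counted on some computed cases of the class; for further cases it may hold less often.

Oxidised sulfur needs a larger basis than def2-SVP. B3LYP-D3(BJ)/def2-SVP puts this step's gas-phase barrier too low: on the same geometries ωB97M-V/def2-TZVP gives 20.9 kcal/mol.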